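What sits on the reacting atoms? The drawing answers that: `C[C@H:1](C1CCC1)[OH:9].C/[CH:4]=[N:7]/C>>C[C:1](C1CCC1)=[O:9].C[CH2:4][NH:7]C`. C1 carries a methyl group and a cyclobutyl ring beside H1 and O9, and O9 carries H9. C4 carries a methyl group and is double-bonded to N7, which carries a methyl group of its own.

The step drawn here, read from left to right, is an uncatalysed transfer of two hydrogens from an alcohol to an imine.

What has to change? H1-C1 breaks and H1-C4 forms; O9-H9 breaks and H9-N7 forms. C1-O9 rises to a double bond and C4-N7 drops to a single bond.

What could be said before any calculation? The forecaster reasoned that a transfer between two neutral closed-shell partners would be difficult with no catalyst. It thought the hydride part would need orbital reorganisation and bond stretching before the new bonds compensated. The forecaster reasoned that the carbon-nitrogen double bond was weaker than the carbon-oxygen double bond, so moving the two hydrogens should release energy.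

How high is the climb, and measured how? Unless something else is named, an energy here is an electronic energy at ωB97M-V/def2-TZVP on geometries from B3LYP-D3(BJ)/def2-SVP in the gas phase, and a barrier is counted from the separated molecules. The calculation arrives at a 28.7 kcal/mol barrier in electronic energy above the separated molecules at ωB97M-V/def2-TZVP//B3LYP-D3(BJ)/def2-SVP in the gas phase. The blind forecast of 39.0 kcal/mol for the barrier in electronic energy above the separated molecules at ωB97M-V/def2-TZVP//B3LYP-D3(BJ)/def2-SVP in the gas phase came out 10.3 kcal/mol too high.

Is that the barrier, or one of several? With the zero-point term, the step has a 27.0 kcal/mol barrier in electronic energy with zero-point energy above the separated molecules at ωB97M-V/def2-TZVP//B3LYP-D3(BJ)/def2-SVP in the gas phase. For the enthalpy, the step has a 26.4 kcal/mol barrier in enthalpy above the separated molecules at ωB97M-V/def2-TZVP//B3LYP-D3(BJ)/def2-SVP in the gas phase. Free energy is the next thing to ask for, and here the calculation brings a 39.3 kcal/mol barrier in free energy (harmonic, 1 atm) above the separated molecules at ωB97M-V/def2-TZVP//B3LYP-D3(BJ)/def2-SVP in the gas phase.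

Which reference does such a figure assume? The standard state of a free energy says at which pressure or concentration each molecule is counted, and for dissolved molecules the convention is a fixed concentration rather than a fixed gas pressure. On that second footing the step has a 37.4 kcal/mol barrier in free energy (harmonic, 1 M) above the separated molecules at ωB97M-V/def2-TZVP//B3LYP-D3(BJ)/def2-SVP in the gas phase. With the low modes handled apart, the figure is a 40.0 kcal/mol barrier in free energy (low modes after Grimme, 1 atm) above the separated molecules at ωB97M-V/def2-TZVP//B3LYP-D3(BJ)/def2-SVP in the gas phase. Its counterpart at the other standard state is a 38.1 kcal/mol barrier in free energy (low modes after Grimme, 1 M) above the separated molecules at ωB97M-V/def2-TZVP//B3LYP-D3(BJ)/def2-SVP in the gas phase.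

Does the number depend on the functional? On unchanged geometries, the barrier in electronic energy above the separated molecules in the gas phase, always with the saddle point and the minima on both sides as optimised at B3LYP-D3(BJ)/def2-SVP, comes to 18.5 kcal/mol at B3LYP-D3(BJ)/def2-SVP, 17.2 kcal/mol at PBE0-D3(BJ)/def2-SVP, 22.2 kcal/mol at ωB97X-D/def2-SVP and 28.7 kcal/mol at ωB97M-V/def2-TZVP. What does each swap do on its own? In electronic energy in the gas phase, the change from B3LYP-D3(BJ)/def2-SVP to PBE0-D3(BJ)/def2-SVP//B3LYP-D3(BJ)/def2-SVP lowers the barrier, counted from the separated molecules, by 1.3 kcal/mol. In electronic energy in the gas phase, the change from B3LYP-D3(BJ)/def2-SVP to ωB97X-D/def2-SVP//B3LYP-D3(BJ)/def2-SVP raises the barrier, counted from the separated molecules, by 3.7 kcal/mol.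

And a surrounding medium? Going from the gas phase to a conductor-like polarizable continuum model of acetonitrile at B3LYP-D3(BJ)/def2-SVP, in electronic energy, raises the barrier, counted from the separated molecules, by 1.4 kcal/mol. Next, going from the gas phase to the SMD (solvation model based on density) continuum model of acetonitrile at B3LYP-D3(BJ)/def2-SVP, in electronic energy, raises the barrier, counted from the separated molecules, by 1.6 kcal/mol. Then, going from the gas phase to a conductor-like polarizable continuum model of toluene at B3LYP-D3(BJ)/def2-SVP, in electronic energy, moves the barrier, counted from the separated molecules, by 0.9 kcal/mol, which counts as about the same.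

Where does the step lead? The path shows a reaction energy in electronic energy between the minima at the two ends of the path at B3LYP-D3(BJ)/def2-SVP in the gas phase that comes to -3.8 kcal/mol. It also shows a reaction energy in electronic energy between the minima at the two ends of the path at ωB97M-V/def2-TZVP//B3LYP-D3(BJ)/def2-SVP in the gas phase that comes to -4.2 kcal/mol. The final comparison brings a reaction energy in electronic energy between the separate, relaxed molecules of the two sides at ωB97M-V/def2-TZVP//B3LYP-D3(BJ)/def2-SVP in the gas phase that comes to -7.5 kcal/mol. The blind forecast of -4.0 kcal/mol for the reaction energy in electronic energy between the separate, relaxed molecules of the two sides at ωB97M-V/def2-TZVP//B3LYP-D3(BJ)/def2-SVP in the gas phase came out 3.5 kcal/mol too high.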